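Which number is the barrier of this step, `CCN(CC)CCC[N:1]1CC/C(=C\c2ccc(OC)cc2)C1.C[CH2:6][Br:5]>>CCN(CC)CCC[N@+:1]1([CH2:6]C)CC/C(=C\c2ccc(OC)cc2)C1.[Br-:5]`, when one saddle point can be quoted with several?

Two bonds change: N1-C6 forms and C6-Br5 breaks. N1 is the ring nitrogen that carries the chain with the diethylamino group at its far end. C6 is the methylene carbon of the bromoethane, bonded to Br5 in the reactant. In the product N1 bears four carbon substituents and a formal positive charge, and Br5 stands alone as bromide. The change drawn is a substitution of halide by a tertiary amine.

So what do we need to ask? How high is the saddle point between these two pictures? In which kind of energy is that height given? And what is the zero beneath it?

We have to fix a convention before any number means anything. To begin, gas-phase electronic energy is meant, counted from the separate molecules, where nothing else is named. Behind the structures and energies stands OrbMol v2, a neural network potential. For this step the computation yields a barrier that comes to 24.1 kcal/mol above the isolated molecules, in electronic energy. The path was traced from a single initial conformer.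

Now take the kind of energy. The treatment of low modes after Grimme gives each vibration an entropy between that of a harmonic oscillator and that of a free rotor, the softer the vibration the closer to the rotor, while zero-point energy and enthalpy stay harmonic. In free energy (low modes treated after Grimme, 298 K, 1 atm), the barrier counted from the isolated molecules is 14.9 kcal/mol above its value in electronic energy. The computed value of this kind is a barrier that comes to 39.0 kcal/mol above the isolated molecules, in free energy.

Next, the zero. Two partners offer two of them: the separated molecules and the bound pair. Back in electronic energy, the saddle point shows a barrier that comes to 32.8 kcal/mol above the complex of the two partners, in electronic energy. Counting from the two partners' complex instead of the isolated molecules puts 8.7 kcal/mol on the electronic barrier. In free energy, the same saddle point shows a barrier that comes to 34.1 kcal/mol above the two partners' complex, in free energy. The potential approximates ωB97M-V in def2-TZVPD.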